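`C=[CH:5][O:1][CH:3](N)[CH3:8]`

Note to self: start from the ring. At the transition state the reacting atoms form a ring of four atoms, C3, C8, C5 and O1, and each edge of that ring is a bond that changes. The reaction as drawn is `C=[CH:5][O:1][CH:3](N)[CH3:8]>>N[CH:3]=[O:1].C=[CH:5][CH3:8]`.

Read the left side atom by atom. O1 links C5 and C3. C5 belongs to the vinyl group, with its double bond to the methylene end. C3 carries the amino group, one hydrogen and the methyl carbon C8. Now the right side. C3 and O1 end up in `N[CH:3]=[O:1]`, with the amino group still on C3. C5 ends up in `C=[CH:5][CH3:8]`, with its double bond to the methylene end intact and C8 as its methyl group. So C8 has moved from C3 to C5, and the molecule has come apart into two. Bond by bond: C8-C5 forms, C3-C8 breaks, C5-O1 breaks, and C3-O1 rises to a double bond. That makes one bond formed and two broken.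

Conventions for these notes: barriers are counted from the minimum at the reactant end of the path; unless something else is named they are given in electronic energy, in the gas phase, at B3LYP-D3(BJ)/def2-SVP. Also, by bond order is meant the Wiberg bond order in the IAO basis.

C8 is the atom to watch here, through C3-C8 and C8-C5, and C5-O1 is worth a glance too. 26% into the stretch of the path in which the bonds change, the electronic energy at B3LYP-D3(BJ)/def2-SVP in the gas phase stands at 73.9 kcal/mol above the minimum at the reactant end of the path; C8-C5 is 2.34 Å long (bond order 0.12), C3-C8 is 2.28 Å long (0.59), C5-O1 is 1.39 Å long (0.94).

Where does the transition state lie? The transition state comes at 40% of the stretch of the path in which the bonds change. How far have the bonds moved there, going by bond order? The three forming and breaking bonds have made 51% of their change in bond order at the transition state, on average: by that measure (under 40% early, over 60% late) it is central; where it lies on the way, in per cent of the stretch, is another measure. And how high does it stand? The calculation gives a barrier in electronic energy above the minimum at the reactant end of the path at B3LYP-D3(BJ)/def2-SVP in the gas phase that comes to 88.1 kcal/mol. Beside it stands a barrier in electronic energy above the minimum at the reactant end of the path at ωB97M-V/def2-TZVP//B3LYP-D3(BJ)/def2-SVP in the gas phase that comes to 94.1 kcal/mol.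

At the transition state, which has come further, the new bond C8-C5 or the breaking bond C5-O1? At the transition state, C8-C5 is further along than C5-O1. And between C3-C8 and C5-O1? At the transition state, C5-O1 is less advanced than C3-C8.

Do the bonds change together or one after the other? Along the path C3-C8 changes before C5-O1, and along the path C5-O1 lags behind C8-C5. The path runs in two stages through a single transition state, with no minimum between them.

Now C5 and O1, and the bond between them. 75% into the stretch of the path in which the bonds change, the electronic energy at B3LYP-D3(BJ)/def2-SVP in the gas phase stands at 67.9 kcal/mol above the minimum at the reactant end of the path; C8-C5 is 1.55 Å long (bond order 0.99), C3-C8 is 2.73 Å long (0.01), C5-O1 is 1.50 Å long (0.79). The point at 75% of that stretch is not the path's end: its energy stands 80.8 kcal/mol above the minimum at the product end of the path. The step as a whole has a reaction energy of -12.9 kcal/mol in electronic energy between the minima at the two ends of the path at B3LYP-D3(BJ)/def2-SVP in the gas phase.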